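How high is the barrier of the step `CO[C:8]1=[CH:7][C:2](=O)[C@@H:5]1[Si](C)(C)C>>CO/[C:8]([CH:7]=[C:2]=O)=[CH:5]\[Si](C)(C)C`, and how far does that number differ from one level of theory to another?

One bond has to break, C2-C5, and the drawing marks no bond that forms between atoms previously apart. In the reactant, a four-membered ring carries its carbonyl oxygen on C2, the methoxy group on C8 and the trimethylsilyl group on C5. Breaking C2-C5 opens this ring to a chain. The drawn bonds along that chain change as well: C2-C7 rises to a double bond, C8-C5 rises to a double bond, and C7-C8 drops to a single bond. In the product, C2 keeps its oxygen, and the methoxy and trimethylsilyl groups stand on the two ends of the new C8-C5 double bond. The step drawn here, read from left to right, is an electrocyclic ring opening of a cyclobutenone to a vinylketene.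

Two things are open. What does the saddle point of this opening cost, and where does the open chain lie relative to the ring? Each question then has to be put to every level in turn.

The saddle point and the minima on both sides were optimised at B3LYP-D3(BJ)/def2-SVP, and every other level here is a single point on those geometries. The level is B3LYP-D3(BJ)/def2-SVP in the gas phase and the energies are given in electronic energy, unless something else is named; a barrier is counted from the reactant at its lowest located minimum.

What does the geometry's own level give for the cost? The calculation gives a barrier above the reactant at its lowest located minimum, in electronic energy at B3LYP-D3(BJ)/def2-SVP in the gas phase that comes to 22.9 kcal/mol. For the open chain there is a reaction energy between the reactant and the product, each at its lowest located minimum, in electronic energy at B3LYP-D3(BJ)/def2-SVP in the gas phase that comes to 4.6 kcal/mol.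

The next level is M06-2X/6-311+G(d,p). Its answer on the cost is a barrier above the reactant at its lowest located minimum, in electronic energy at M06-2X/6-311+G(d,p)//B3LYP-D3(BJ)/def2-SVP in the gas phase that comes to 26.3 kcal/mol. For the open chain it offers a reaction energy between the reactant and the product, each at its lowest located minimum, in electronic energy at M06-2X/6-311+G(d,p)//B3LYP-D3(BJ)/def2-SVP in the gas phase that comes to 5.4 kcal/mol. How large is the shift in the barrier? Set against B3LYP-D3(BJ)/def2-SVP, M06-2X/6-311+G(d,p)//B3LYP-D3(BJ)/def2-SVP raises the barrier, counted from the reactant at its lowest located minimum, by 3.4 kcal/mol, both in electronic energy in the gas phase.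

The remaining level is ωB97X-D/def2-SVP. Here the cost of the ring opening stands at a barrier above the reactant at its lowest located minimum, in electronic energy at ωB97X-D/def2-SVP//B3LYP-D3(BJ)/def2-SVP in the gas phase that comes to 28.6 kcal/mol. The open chain comes with a reaction energy between the reactant and the product, each at its lowest located minimum, in electronic energy at ωB97X-D/def2-SVP//B3LYP-D3(BJ)/def2-SVP in the gas phase that comes to 10.0 kcal/mol. And the shift in the barrier here? Set against B3LYP-D3(BJ)/def2-SVP, ωB97X-D/def2-SVP//B3LYP-D3(BJ)/def2-SVP raises the barrier, counted from the reactant at its lowest located minimum, by 5.7 kcal/mol, both in electronic energy in the gas phase.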